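`[H]/N=[CH:7]\[C:5](=C)C.N[NH:4]O`

What has to happen to the bonds in this step, and what barrier should I quote for it?

C5-H4 forms, C7-N4 forms, N4-H4 breaks and C5-C7 breaks in `[H]/N=[CH:7]\[C:5](=C)C.N[NH:4]O>>C=[CH:5]C.[H]/N=[CH:7]\[N:4](N)O`. The steps classed with this one are steps that start from two molecules, taken from a public data set and computed anew; they share one pattern of bonds with it: a carbon-hydrogen bond forms, a carbon-nitrogen bond forms, a carbon-carbon bond breaks and a hydrogen-nitrogen bond breaks. In the steps of one class the same bonds change and the same ones share an atom; the members have at most 10 non-hydrogen atoms.

Take the two molecules one at a time. The first is an imine with a hydrogen on its nitrogen: C7 carries that imine nitrogen through a double bond, one hydrogen, and C5. C5 is an alkene carbon, with a double bond to a methylene end and a methyl group beside its bond to C7. The second molecule is a chain of two nitrogens with an oxygen at one end: N4 carries an amino group, a hydroxyl group and H4. At the saddle point the reacting atoms C5, C7, N4 and H4 form a ring of four atoms. The new bond from C5 to H4 gives propene, `C=[CH:5]C`, where C5 bears the former H4, the methyl group and the methylene end. The new bond from C7 to N4 gives `[H]/N=[CH:7]\[N:4](N)O`, where C7 bears the imine nitrogen, one hydrogen and N4, and N4 bears the amino and hydroxyl groups.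

Both barriers count from the separated molecules, at B3LYP-D3(BJ)/def2-SVP in the gas phase, with geometries and harmonic frequencies of that level; in this class two molecules meet at the saddle point. At absolute zero the vibrations still hold energy, the zero-point energy; its change up to the saddle point corrects the electronic barrier. This step has an electronic barrier of 74.1 kcal/mol; with zero-point energy it stands at 70.2 kcal/mol: a correction of -3.9 kcal/mol. Counted over 88 of the class's steps, the correction has a median of -1.9 kcal/mol; the middle four fifths reach from -2.9 kcal/mol to -0.5 kcal/mol; the step told here lies under that range. An estimate for a further step of the class: its electronic barrier with 1.9 kcal/mol taken off, give or take 1.4 kcal/mol; at least four counted steps in five bear that out. What the median correction gives here, 72.2 kcal/mol, misses the computed 70.2 kcal/mol by 2.0 kcal/mol: outside the margin. B3LYP-D3(BJ)/def2-SVP puts this step's electronic barrier too low: on the same geometries ωB97M-V/def2-TZVP gives 82.4 kcal/mol.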